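What sits at the atoms that react? In the pyridine `CC(C)Cc1cc[n:4]cc1`, N4 is the ring nitrogen, with two ring carbons beside it, each bearing one hydrogen. The isobutyl group stands on the ring carbon opposite N4. In the dioxirane `[CH2:2]1[O:5][O:8]1`, O5 and O8 are bonded to each other and each is bonded to C2, a methylene carbon. These three atoms make up a ring of three.

What does the whole step look like as drawn? It is `CC(C)Cc1cc[n:4]cc1.[CH2:2]1[O:5][O:8]1>>CC(C)Cc1cc[n+:4]([O-:5])cc1.[CH2:2]=[O:8]`. As drawn, from left to right, this step is an oxidation of a pyridine at nitrogen to its N-oxide by a dioxirane.

Which bonds change, and between which atoms? N4-O5 forms. O5-O8 breaks, and O5-C2 breaks. O8-C2 rises to a double bond.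

What is new in the products? In `CC(C)Cc1cc[n+:4]([O-:5])cc1`, N4 bears O5, with a formal positive charge on N4 and a formal negative charge on O5. The other product is `[CH2:2]=[O:8]`, in which C2 carries its two hydrogens and a double bond to O8.

Both barriers are electronic energies in the gas phase, counted from the separated molecules, on geometries from B3LYP-D3(BJ)/def2-SVP.

9.1 kcal/mol at B3LYP-D3(BJ)/def2-SVP, 19.6 kcal/mol at ωB97M-V/def2-TZVP: this step's barrier moves by +10.5 kcal/mol between the two. Computed alike, 33 steps of its class show a median move of +11.1 kcal/mol; eight of ten moves range from +10.6 kcal/mol to +11.9 kcal/mol: this step lies under the lower end of that span. Take what B3LYP-D3(BJ)/def2-SVP gives for the barrier of a next step computed alike, add the class's median, and the result estimates the ωB97M-V/def2-TZVP barrier within an allowance of 0.8 kcal/mol: of the steps counted, eight of ten or more bear that out. Before anything is added, this step's two barriers stand 10.5 kcal/mol apart; with the median added the sum reads 20.2 kcal/mol and misses by 0.6 kcal/mol: within the allowance; the allowance is the greater distance from the median to an end of the span, so a step past the end nearer the median may still lie within it. This step is one of the 33 steps counted.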